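Notes to self on `C[NH:1][CH:2]=O.C[CH2:9][O:4]N>>C[NH:1][CH2:9]C.N[O:4][CH:2]=O`. What sits where, read off the drawings. In `C[NH:1][CH:2]=O` the nitrogen N1 carries a methyl group and a hydrogen, and it is bonded to the formyl carbon C2, which has a hydrogen and a doubly bonded oxygen. In `C[CH2:9][O:4]N` the methylene carbon C9 carries a methyl group and is bonded to O4, and O4 bears an amino group. The products are `C[NH:1][CH2:9]C` and `N[O:4][CH:2]=O`.

Four bonds change. C9-N1 forms and O4-C2 forms. C9-O4 breaks and N1-C2 breaks. The ethyl group and the formyl group swap partners, and the four reacting atoms N1, C2, O4 and C9 make a ring of four atoms at the transition state.

What would one say from the structures alone? The forecaster reasoned that a four-centre exchange with nothing to relay a proton and no charge separation to help should be costly. The forecaster pictured the two sides of the ring as unequal. It reasoned that C2 is trigonal and can take up the incoming oxygen in an addition-like manner, so that the amide bond would be only partly loosened. The forecaster thought that this bond is strengthened by delocalisation of the nitrogen lone pair into the carbonyl group. The saturated C9 was expected to need a substitution-like arrangement with two long partial bonds, so its old bond to oxygen should be substantially broken. On those reasons the forecaster expected C9-O4 to be stretched far beyond a single bond and N1-C2 to be stretched moderately.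

Now the geometry of the saddle point. The calculation gives C9-N1 at 2.24 Å and O4-C2 at 1.87 Å and C9-O4 at 2.26 Å and N1-C2 at 1.45 Å at the transition state. On the ethyl-oxygen bond: the forecast of 2.05 Å for C9-O4 was 0.21 Å too short. On the amide bond: the forecast of 1.65 Å for N1-C2 was 0.20 Å too long.

How far has each bond come? A definition is needed here: by bond order is meant the Wiberg bond order in the IAO basis, by charge the IAO charge, at B3LYP-D3(BJ)/def2-SVP on the data set's geometries. For the two breaking bonds, the bond order of C9-O4 at the transition state, 0.34, is smaller than that of N1-C2, 0.96. In shares of the change, C9-O4 has made 64% of its change in bond order at the transition state, and N1-C2 has made 23% of its change in bond order. On these two bonds: the blind forecast that C9-O4 would be further along than N1-C2 at the transition state holds: at the transition state, C9-O4 is further along than N1-C2. For the two forming bonds, C9-N1 has made 35% of its change in bond order at the transition state, and O4-C2 has made 35% of its change in bond order. Over the whole ring, on average the four forming and breaking bonds stand at 40% of their change in bond order, and the transition state is early.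

Where does the charge sit in the ring? The calculation gives a charge of -0.41 e on O4 at the transition state and a charge of 0.33 e on C2. On the other two ring atoms it gives a charge of -0.08 e on C9 and a charge of -0.27 e on N1.

Now the energies. Convention for these notes: what follows is electronic energy at B3LYP-D3/TZVP in the gas phase wherever nothing else is named, with each barrier counted from the separate reactants, each as the data set optimised it on its own. The RGD1 data set gives the energies, at B3LYP-D3/TZVP; ours, on the set's geometries, are the bond orders and charges, at B3LYP-D3(BJ)/def2-SVP; the set assigned the saddle point to this reaction with a trained classifier, and it reports no path followed from it at a DFT level. How high is the climb? The calculation gives a barrier of 66.1 kcal/mol in electronic energy at B3LYP-D3/TZVP in the gas phase (above the separate reactants, each as the data set optimised it on its own). On the barrier: the blind forecast of 49.0 kcal/mol for the barrier in electronic energy at B3LYP-D3/TZVP in the gas phase (above the separate reactants, each as the data set optimised it on its own) was 17.1 kcal/mol too low. For the two sides against each other the calculation gives a reaction energy of 5.1 kcal/mol in electronic energy at B3LYP-D3/TZVP in the gas phase (between the molecules of the two sides, each as the data set optimised it on its own). For the way back it gives a reverse barrier of 61.0 kcal/mol in electronic energy at B3LYP-D3/TZVP in the gas phase (above the separate products, each as the data set optimised it on its own).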